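`O=[C:9]1[O:6][CH2:4][CH:2]=[CH:7][C@@H:8]1c1ncco1>>O=[C:9]=[O:6].c1coc(/[CH:8]=[CH:7]/[CH:2]=[CH2:4])n1`

`O=[C:9]1[O:6][CH2:4][CH:2]=[CH:7][C@@H:8]1Cc1ccccc1>>O=[C:9]=[O:6].c1ccc(C/[CH:8]=[CH:7]/[CH:2]=[CH2:4])cc1`

Read from left to right, both reactions drawn here are of one class: each is a retro-hetero-Diels-Alder loss of carbon dioxide from a 3,6-dihydro-2-pyranone to a diene.

What stays the same in both: a six-membered lactone ring, walked round as C9, O6, C4, C2, C7, C8 and back to C9. C9 is the carbonyl carbon, O6 the ring oxygen of the ester, C4 a methylene, C2 and C7 the two carbons of the ring double bond, and C8 a stereocentre carrying one hydrogen and the substituent. The bond changes are shared by the two reactions, written once here: C8-C9 breaks and C4-O6 breaks, and no new bond forms between atoms that started apart. C8-C7, C2-C4 and O6-C9 each rise to a double bond, and C7-C2 drops to a single bond. The one change is the group on C8. The oxazol-2-yl member has that ring attached directly, through the ring carbon between nitrogen and oxygen; the benzyl member has a methylene there, carrying the phenyl ring. In each member the group sits right on an atom of a breaking bond. Products: carbon dioxide, built from C9, O6 and the carbonyl oxygen, plus an open-chain diene running C8, C7, C2, C4, with C4 a bare methylene end and C8 still holding the group.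

All barriers here come from one level, B3LYP-D3(BJ)/def2-SVP, in the gas phase; one set of geometries, from B3LYP-D3(BJ)/def2-SVP, serves both kinds of energy, and the harmonic frequencies come from there too; both members' barriers are counted from the reactant at its lowest located minimum; gaps of 1.0 kcal/mol or less are left uncalled; for the free energies every molecule counts as an ideal gas at 1 atm and 298.15 K.

In electronic energy, the oxazol-2-yl member has a barrier of 35.3 kcal/mol and the benzyl member one of 39.0 kcal/mol; the oxazol-2-yl member's is the lower by 3.7 kcal/mol.

The barriers in free energy are 33.2 kcal/mol for the oxazol-2-yl member and 36.6 kcal/mol for the benzyl member, a gap of 3.4 kcal/mol with the oxazol-2-yl member as the lower.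

With the change of the kind of energy the oxazol-2-yl member's barrier moves by -2.1 kcal/mol and the benzyl member's by -2.4 kcal/mol: the gap (the benzyl member's barrier less the oxazol-2-yl member's) goes from +3.7 kcal/mol to +3.4 kcal/mol and so moves by 0.3 kcal/mol.

Taking the counted pairs of the class together, 387 pairs of 306 reactions, a single barrier moves by a median of 2.1 kcal/mol, the gap of a pair by a median of 0.5 kcal/mol, signs left aside; eight of ten gaps keep within 1.1 kcal/mol; the order that is called in electronic energy, in 267 pairs, stands in free energy in 242, is turned round in 1 and is too close to call in 24; this pair is among those counted.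

Turning to a further pair of the class, the gap in free energy is estimated as the gap in electronic energy, plus or minus 1.1 kcal/mol in eight cases of ten; a barrier by itself moves by 2.1 kcal/mol in the median, at least twice as far as a gap (0.5 kcal/mol); what is counted is how the change of the kind of energy carries through a pair, not the error of the harmonic treatment.

Worked on this pair: a move of 0.3 kcal/mol, within the 1.1 kcal/mol that eight of ten keep; the order of the two holds, with the oxazol-2-yl member the lower in electronic energy as in free energy.

How often such an estimate holds was counted on some computed cases of the class; for further cases it may hold less often.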